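`Clc1cccc(C(c2cccc(Cl)c2)[S@H+:7][SiH2-:9])c1>>Clc1cccc(C(c2cccc(Cl)c2)[S:7][SiH3:9])c1`

`CC(C)C(C(C)C)[S@H+:7][SiH2-:9]>>CC(C)C(C(C)C)[S:7][SiH3:9]`

The pair shown is made of two reactions of a single class: each time, from left to right as drawn, a shift of a hydrogen from sulfur to silicon in the Lewis adduct of a silylene with a single thiol molecule, the second half of the insertion into the S-H bond, computed in the gas phase.

In both reactions the same three atoms take part in the change of bonds: the sulfur atom S7, the silicon atom Si9 and the hydrogen atom H7. The left-hand side is an adduct in which S7 carries a positive formal charge and is bonded to H7, to Si9 and to a carbon atom, while Si9 carries a negative formal charge and two hydrogen atoms. The right-hand side is a neutral molecule with no formal charges: S7 has two bonds, to that carbon atom and to Si9, and Si9 has three hydrogen atoms, the former H7 among them. The right-hand side has the Si9-H7 bond, which the left-hand side lacks, and the S7-H7 bond is gone. The two members differ in the pair of identical groups on the carbon atom bonded to S7. In the 3-chlorophenyl member that carbon bears two 3-chlorophenyl groups, each a benzene ring with its chlorine atom meta to the point of attachment; in the isopropyl member it bears two isopropyl groups. These groups stand on no atom whose bonds change. On both sides of each reaction they are attached to the carbon next to S7, and the chlorine atoms lie further off, on the rings.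

A reaction energy is, for both members, the difference between the reactant and the product, each at its lowest located minimum, left-hand side subtracted from right-hand side; the four reaction energies are electronic energies, computed for the gas phase; the same structures, those optimised at B3LYP-D3(BJ)/def2-SVP, are used at both levels; lower means further towards the negative; at 1.0 kcal/mol or less apart, two reaction energies are too close to call.

For the reaction energy at B3LYP-D3(BJ)/def2-SVP the calculation returns -44.6 kcal/mol for the 3-chlorophenyl member and -43.9 kcal/mol for the isopropyl member; neither is named as the lower, since 0.7 kcal/mol is too close to call.

Taken at ωB97M-V/def2-TZVP, the reaction energy is -45.9 kcal/mol in the 3-chlorophenyl member's case and -44.8 kcal/mol in the isopropyl member's: the 3-chlorophenyl member is lower in reaction energy by 1.1 kcal/mol.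

The difference, the isopropyl member's reaction energy less the 3-chlorophenyl member's, is what a formal exchange would cost or give: the isopropyl member's reaction forwards together with the 3-chlorophenyl member's backwards.

The step from B3LYP-D3(BJ)/def2-SVP to ωB97M-V/def2-TZVP changes the reaction energy of the 3-chlorophenyl member by -1.3 kcal/mol and that of the isopropyl member by -0.9 kcal/mol; the difference between the two changes by 0.4 kcal/mol, from +0.7 kcal/mol to +1.1 kcal/mol.

In this class, where 123 pairs of 117 reactions are counted, by size, reaction energies shift by 1.4 kcal/mol in the median and differences change by 0.4 kcal/mol; eight in ten differences change by no more than 0.7 kcal/mol; ranking is possible at B3LYP-D3(BJ)/def2-SVP for 60 pairs: at ωB97M-V/def2-TZVP the ranking comes out the same in 49, opposite in none, too close to call in 11; this pair is one of the pairs counted for the class.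

For a pair of the class that was not counted, the difference at ωB97M-V/def2-TZVP can be put equal to the one at B3LYP-D3(BJ)/def2-SVP, a rule that is off by 0.7 kcal/mol or less eight times out of ten; of the 60 ranked pairs the ranking survives in 49; a difference changes by 0.4 kcal/mol in the median, a reaction energy on its own shifts by 1.4 kcal/mol: at least twice as much; what is measured is the change of level, not the error of either level.

The rule, applied to this pair, misses by 0.4 kcal/mol, within the 0.7 kcal/mol allowed; at B3LYP-D3(BJ)/def2-SVP no lower member can be named, while at ωB97M-V/def2-TZVP the 3-chlorophenyl member lies lower.

How often such an estimate holds was counted on some computed cases of the class; for further cases it may hold less often.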